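Question: in the step `C[O:3][CH:6](C)[N:5]=[C:1](N)N>>C[O:3][C:1](N)(N)/[N:5]=[CH:6]\C`, which bonds have to be made and broken, and what barrier does the calculation give for it?

C1-O3 has to be made and C6-O3 has to be broken. What is called its class here: steps of two public data sets, computed anew, whose bonds form, break and change in order between the same elements and in the same pattern as this one's.

The reactant is a neutral open-chain molecule built on a guanidine unit. C1 is the central carbon of that unit: it carries two amino groups and is joined by a double bond to N5. The one further substituent on N5 is C6. This saturated carbon has four different neighbours: N5, O3, a methyl group and one hydrogen. It is a stereocentre, and the drawing leaves its configuration open. O3 is the oxygen of a methoxy group, so C6 carries a nitrogen and an oxygen at once.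

Reactant and product have the same atoms, and the step is an isomerisation. Every hydrogen stays on the atom that bears it in the reactant, and neither side carries a formal charge. In the reactant O3, C6, N5 and C1 form an open chain in that order, with O3 at one end and C1 at the other. The methoxy group passes from C6 to C1, and O3 keeps its methyl group. C6-O3 breaks and C1-O3 forms in the same step. At the saddle point C1, O3, C6 and N5 form a ring of four atoms. C1-N5 drops to a single bond, and C6-N5 rises to a double bond.

In the product C1 bears O3, N5 and the two amino groups, all by single bonds. C6 is now the carbon of an imine, with its methyl group and its hydrogen, and the double bond is drawn with C1 and that methyl group on the same side.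

Counted from the minimum at the reactant end of the path: electronic energies, gas phase, geometries from B3LYP-D3(BJ)/def2-SVP throughout. Between B3LYP/def2-SVP and B3LYP-D3(BJ)/def2-SVP this step's barrier moves by -1.3 kcal/mol: from 60.4 kcal/mol to 59.1 kcal/mol. The class's own record, 72 steps computed alike: a median move of -0.7 kcal/mol, eight of ten from -1.3 kcal/mol to -0.2 kcal/mol: this step lies at the lower edge of that span. In eight of ten or more of these steps the class's median, added to the barrier at B3LYP/def2-SVP, gave the barrier at B3LYP-D3(BJ)/def2-SVP to within 0.6 kcal/mol: on a next step of the class computed alike allow for that much. On this step itself 60.4 kcal/mol with the median added gives 59.7 kcal/mol, 0.6 kcal/mol from the 59.1 kcal/mol at B3LYP-D3(BJ)/def2-SVP: within that allowance; with nothing added the two barriers lie 1.3 kcal/mol apart; this step is one of the 72 steps counted.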